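`N[C-:2](N)[NH+:9]=[CH2:5].N[CH2:8]N`

The bonds to be made are C2-C8 and C5-H8, and the bond to be broken is C8-H8, in the reaction `N[C-:2](N)[NH+:9]=[CH2:5].N[CH2:8]N>>N[C:2](N)([NH:9][CH3:5])[CH:8](N)N`. Two species enter. In `[CH2:5]=[NH+:9][C-:2](N)N`, the carbon C2 bears two amino groups and a formal negative charge, and it is joined by a single bond to N9, which carries a formal positive charge and a double bond to the methylene carbon C5. In `N[CH2:8]N`, the carbon C8 bears two amino groups and two hydrogens, and H8 is one of these hydrogens. One molecule leaves, `[CH3:5][NH:9][C:2](N)(N)[CH:8](N)N`, with both formal charges gone. There C2 has four single bonds, to its two amino groups, to N9 and to C8. C5 stands as a methyl carbon on N9, and C8 keeps its two amino groups and one hydrogen. Read from the drawings, H8 passes from C8 to C5, and the two carbons C2 and C8, each bearing two amino groups, end up directly bonded.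

Several things stay open. Where on the path does the transition state lie? How high is it? Do the three bonds change together, or does one run ahead of the others, and if so which? For the energies, barriers are counted from the complex of the two partners; unless something else is named they are given in electronic energy, in the gas phase, at B3LYP-D3(BJ)/def2-SVP. For the bonds, by bond order is meant the Wiberg bond order in the IAO basis, by charge the IAO charge.

Three distances carry the story, C2-C8, C5-H8 and C8-H8, and each comes with its bond order. The place to read them is the entry to the stretch of the path where these bonds change. 1% into the stretch of the path in which the bonds change, the electronic energy at B3LYP-D3(BJ)/def2-SVP in the gas phase stands at 5.1 kcal/mol above the complex of the two partners; C2-C8 is 2.94 Å long (bond order 0.02), C5-H8 is 1.94 Å long (0.10), C8-H8 is 1.11 Å long (0.84).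

The next thing to look for is the highest point of the path. The transition state comes at 19% of the stretch of the path in which the bonds change, and judged by how far the bond changes have come, the transition state is central. The height of this saddle point is the second question. The calculation gives a barrier in electronic energy above the complex of the two partners at B3LYP-D3(BJ)/def2-SVP in the gas phase that comes to 20.9 kcal/mol. Beside it stands a barrier in electronic energy above the complex of the two partners at ωB97M-V/def2-TZVP//B3LYP-D3(BJ)/def2-SVP in the gas phase that comes to 23.0 kcal/mol.

Now the sequence of the bonds. Along the path C5-H8 changes before C2-C8, and along the path C2-C8 lags behind C8-H8. What of the two bonds at H8? Along the path C5-H8 and C8-H8 change together. The place of each bond's midpoint puts this sequence on the path. C5-H8 reaches half of its change at 18% of the stretch of the path in which the bonds change, C8-H8 reaches half of its change at 18% of that stretch, and C2-C8 reaches half of its change at 62% of that stretch. Is there a resting place on the way? The path has a single stage.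

With the move of the hydrogen in view, the remaining question concerns C2 and C8, the pair of carbons bearing the amino groups. How far have they come at the centre of the stretch? 50% into the stretch of the path in which the bonds change, the electronic energy at B3LYP-D3(BJ)/def2-SVP in the gas phase stands at 10.6 kcal/mol above the complex of the two partners; C2-C8 is 2.56 Å long (bond order 0.36), C5-H8 is 1.11 Å long (0.91), C8-H8 is 2.33 Å long (0.04). At 50% of that stretch the path is not yet at its end: the energy there lies 50.7 kcal/mol above the minimum at the product end of the path. Overall the path has a -40.1 kcal/mol reaction energy in electronic energy between the minima at the two ends of the path at B3LYP-D3(BJ)/def2-SVP in the gas phase. For steps of this kind the more reliable ωB97M-V/def2-TZVP puts the reaction energy about 7 kcal/mol lower than B3LYP-D3(BJ)/def2-SVP does, which would make it about -47 kcal/mol for this step.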